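What barrier does the calculation give for the step `C[C:6](C)=[O+:4]/[C:8](O)=[C:5](/[O-:9])[CH3:3]>>C[C:6](C)([O:4][C:8](O)=[C:5]=[O:9])[CH3:3]`, and how far does that number differ from level to level?

Start with the groups on the reacting atoms. C6 carries two methyl groups and a double bond to O4, which bears a positive formal charge. O4 links C6 to C8, and C8 carries a hydroxy group and a double bond to C5. C5 carries the negatively charged O9 and the methyl carbon C3.

Setting the two sides next to each other, the methyl group of C3 has changed its carbon. C6-C3 forms and C3-C5 breaks in the same step. C6-O4 drops to a single bond, and C5-O9 rises to a double bond. On the product side, C6 carries three methyl groups, C5 is bonded only to C8 and O9, with a double bond to each, and no atom bears a formal charge.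

The saddle point and the minima on both sides were optimised at B3LYP-D3(BJ)/def2-SVP in the gas phase, and every other level here is a single point on those geometries. Three questions are open. How high is the saddle point? What do the other levels give for the same structures? What energy separates the two ends of the path?

For all that comes now, the level is B3LYP-D3(BJ)/def2-SVP in the gas phase and the energies are given in electronic energy, unless something else is named; a barrier is counted from the minimum at the reactant end of the path.

The optimised saddle point has a 44.6 kcal/mol barrier in electronic energy above the minimum at the reactant end of the path at B3LYP-D3(BJ)/def2-SVP in the gas phase. A single point on the same structures yields a 45.7 kcal/mol barrier in electronic energy above the minimum at the reactant end of the path at B3LYP/def2-SVP//B3LYP-D3(BJ)/def2-SVP in the gas phase. For the remaining level, the calculation finds a 37.1 kcal/mol barrier in electronic energy above the minimum at the reactant end of the path at ωB97M-V/def2-TZVP//B3LYP-D3(BJ)/def2-SVP in the gas phase.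

Now the two ends of the path. The step has a reaction energy in electronic energy between the minima at the two ends of the path at B3LYP-D3(BJ)/def2-SVP in the gas phase that comes to -13.5 kcal/mol. The first single point yields a reaction energy in electronic energy between the minima at the two ends of the path at B3LYP/def2-SVP//B3LYP-D3(BJ)/def2-SVP in the gas phase that comes to -13.1 kcal/mol. The second one yields a reaction energy in electronic energy between the minima at the two ends of the path at ωB97M-V/def2-TZVP//B3LYP-D3(BJ)/def2-SVP in the gas phase that comes to -25.3 kcal/mol.

What remains is the size of each shift in the barrier, taken in the same order of levels. What does the dispersion term do to this barrier? At B3LYP-D3(BJ)/def2-SVP, in electronic energy, the D3(BJ) dispersion term lowers the barrier, counted from the minimum at the reactant end of the path, by 1.1 kcal/mol. And how far does the last level stand from the level of the geometry? Set against B3LYP-D3(BJ)/def2-SVP, ωB97M-V/def2-TZVP//B3LYP-D3(BJ)/def2-SVP lowers the barrier, counted from the minimum at the reactant end of the path, by 7.5 kcal/mol, both in electronic energy in the gas phase.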